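`CO[C:1]1=[CH:5][C@H:9]2[O:11][C:6](=O)[C@@H:10]1[C:7](C)=[C:3]2SC`

Start with what you can read off the drawing, and look at the groups on and next to the reacting atoms: a methoxy group on C1, a methyl group on C7, a methylthio group on C3, one hydrogen on each of C9 and C10, and a carbonyl oxygen on C6. The step as drawn is `CO[C:1]1=[CH:5][C@H:9]2[O:11][C:6](=O)[C@@H:10]1[C:7](C)=[C:3]2SC>>CO[c:1]1[cH:5][cH:9][c:3](SC)[c:7](C)[cH:10]1.O=[C:6]=[O:11]`. The step drawn here, read from left to right, is a retro-Diels-Alder loss of carbon dioxide from the bicyclic adduct of a 2-pyrone and an alkyne.

What is the molecule on the left? It is built on a six-membered carbon ring, C1, C5, C9, C3, C7 and C10, with double bonds drawn at C1-C5 and C7-C3. C9 and C10 are the bridgeheads, and a two-atom bridge spans them: O11 sits on C9, C6 sits on C10, and O11 is bonded to C6. Which bonds are gone on the right? Two: C9-O11 breaks and C10-C6 breaks. No bond forms between atoms that were apart on the left. What do you have on the right, then? Two molecules. One is carbon dioxide, in which O11-C6 rises to a double bond, beside the carbonyl oxygen that C6 already carried. The other is a benzene ring made of the six carbons, with the methylthio group on C3 opposite the methoxy group on C1 and the methyl group on C7 next to C3. C9 and C10 are now ring carbons bearing a hydrogen and nothing else outside the ring.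

By reaction energy is meant the difference between the separate, relaxed molecules of the two sides; only the level of the energy changes: the geometries are those of B3LYP-D3(BJ)/def2-SVP; the comparison is of electronic energies in the gas phase. For this step the calculation gives a reaction energy of -40.8 kcal/mol at B3LYP-D3(BJ)/def2-SVP and of -45.9 kcal/mol at B3LYP-D3(BJ)/def2-TZVP: a shift of -5.1 kcal/mol. Within the class, over 367 counted steps, the shift has its median at -5.2 kcal/mol; -6.1 kcal/mol to -4.8 kcal/mol holds eight of ten; this step, one of those counted, lies inside that span. As to a further step of the class, take 5.2 kcal/mol off the value at B3LYP-D3(BJ)/def2-SVP, and the result estimates its reaction energy at B3LYP-D3(BJ)/def2-TZVP; the margin is 0.9 kcal/mol, that span's farthest reach from its median; such a margin covers the move from one level to the other and says nothing of the error left at the second. Applied to this step, the rule turns -40.8 kcal/mol into -46.0 kcal/mol (less 5.2 kcal/mol); the calculation at B3LYP-D3(BJ)/def2-TZVP has -45.9 kcal/mol, a gap of 0.1 kcal/mol, inside the margin. B3LYP-D3(BJ)/def2-TZVP puts this step's reaction energy too low: on the same geometries ωB97M-V/def2-TZVP gives -37.3 kcal/mol.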